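Note to self, start with the groups, straight off the drawing: `C1C[N+:8]([O-:1])=[CH:5]C1.COC[C:3]#[N:4]>>COC[C:3]1=[N:4][C@H:5]2CCC[N:8]2[O:1]1`. As drawn, from left to right, this step is a 1,3-dipolar cycloaddition of a nitrone to a nitrile.

The nitrone `[O-:1][N+:8]1=[CH:5]CCC1` is a five-membered ring made of N8, C5 and three methylene carbons. N8 has three neighbours: O1 outside the ring, C5 by a double bond, and a ring methylene. It carries a formal plus charge, and O1, which has no other neighbour, carries a formal minus charge. C5 bears one hydrogen and a ring methylene, and nothing else sits on it. O1, N8 and C5 make a chain of three atoms, and both ends of that chain are reacting atoms.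

The nitrile `COC[C:3]#[N:4]` is an open chain with no formal charges. C3 is triple-bonded to N4, and N4 is the end of the chain, with no substituent. C3 bears a methoxymethyl group: a methylene carbon attached to C3, then an ether oxygen, then a methyl group. The reacting pair on this side is C3 and N4.

Two bonds form: C5-N4 and O1-C3. The pairing as drawn puts the nitrile nitrogen on the ring carbon that bears the hydrogen, and the nitrone oxygen on the carbon that bears the methoxymethyl group. C5-N8 drops to a single bond. N4-C3 drops to a double bond. Oxygen and nitrogen of the nitrone are joined by a single bond in both drawings. At the saddle point the reacting atoms form a ring of five atoms.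

The product `COC[C:3]1=[N:4][C@H:5]2CCC[N:8]2[O:1]1` has a new five-membered ring of O1, N8, C5, N4 and C3, fused to the original ring at the bond between C5 and N8. C3 now bears O1, and C5, which keeps its hydrogen, now bears N4 and is a stereocentre. The formal charges on N8 and O1 are gone.

In this class two molecules meet at the saddle point; level, geometries and harmonic frequencies: B3LYP-D3(BJ)/def2-SVP; ideal gases, 298.15 K, 1 atm each; barriers count from the separated molecules. From electronic to Gibbs free energy a barrier adds three changes: zero-point energy, thermal enthalpy, and entropy times minus the temperature. 6.5 kcal/mol in electronic energy, 20.3 kcal/mol in free energy: a correction of +13.8 kcal/mol. The entropy term alone comes to +12.9 kcal/mol: at the saddle point two molecules move as one unit, and free motion has turned into vibration. 49 reactions of the class are counted: their median correction is +14.1 kcal/mol, and four of five run from +13.5 kcal/mol to +14.8 kcal/mol; here it lies inside that range. A margin of 0.7 kcal/mol around the electronic barrier plus 14.1 kcal/mol took in at least four in five of these reactions: keep it for a further reaction. 6.5 kcal/mol plus 14.1 kcal/mol makes 20.6 kcal/mol; computed: 20.3 kcal/mol; the gap, 0.3 kcal/mol, lies inside the margin.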